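`C/[CH:9]=[CH:6]/[CH:7]=[CH:3]/CO.N#C[CH:1]=[CH2:5]`

Six atoms carry all the change: C9, C6, C7, C3, C1, C5. At the saddle point they form one ring, and the approach is endo. I start there.

The diene is `C/[CH:9]=[CH:6]/[CH:7]=[CH:3]/CO`. C9 bears the methyl group. C3 bears the hydroxymethyl group. The alkene is `N#C[CH:1]=[CH2:5]`, with the cyano group on C1 and C5 as the methylene end.

Now the bonds. C9-C5 forms. C3-C1 forms. That ties both ends of the diene to the alkene, so a ring closes. C9-C6 drops to a single bond. C7-C3 drops to a single bond. C5-C1 drops to a single bond. C6-C7 rises to a double bond. The outcome is `C[C@H:9]1[CH:6]=[CH:7][C@@H:3](CO)[C@@H:1](C#N)[CH2:5]1`, a cyclohexene with the hydroxymethyl and cyano groups on adjoining carbons.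

The saddle point and the minima on both sides were optimised at B3LYP-D3(BJ)/def2-SVP. Every other level is a single point on those geometries. I keep that fixed.

What is open? How high is the barrier at the geometry's own level? What do the other two levels give for it? How does the reaction energy come out at each?

I need a convention for the energies: barriers are counted from the separated molecules; unless something else is named they are given in electronic energy, in the gas phase, at B3LYP-D3(BJ)/def2-SVP.

Barriers next. For this ring closure, the barrier in electronic energy above the separated molecules in the gas phase, always with the saddle point and the minima on both sides as optimised at B3LYP-D3(BJ)/def2-SVP, comes to 7.7 kcal/mol at B3LYP-D3(BJ)/def2-SVP, 7.4 kcal/mol at B3LYP-D3(BJ)/6-31G(d) and 15.1 kcal/mol at ωB97M-V/def2-TZVP.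

Now the reaction energies, in the same order of levels. At the geometry's own level I get a reaction energy of -44.4 kcal/mol in electronic energy between the separate, relaxed molecules of the two sides at B3LYP-D3(BJ)/def2-SVP in the gas phase. The second level yields a reaction energy of -44.3 kcal/mol in electronic energy between the separate, relaxed molecules of the two sides at B3LYP-D3(BJ)/6-31G(d)//B3LYP-D3(BJ)/def2-SVP in the gas phase. The third yields a reaction energy of -46.4 kcal/mol in electronic energy between the separate, relaxed molecules of the two sides at ωB97M-V/def2-TZVP//B3LYP-D3(BJ)/def2-SVP in the gas phase.

Only now the shifts against the geometry's own level. With the basis set exchanged, going from B3LYP-D3(BJ)/def2-SVP to B3LYP-D3(BJ)/6-31G(d)//B3LYP-D3(BJ)/def2-SVP, in electronic energy in the gas phase, moves the barrier, counted from the separated molecules, by 0.3 kcal/mol, which counts as about the same. For the remaining level, going from B3LYP-D3(BJ)/def2-SVP to ωB97M-V/def2-TZVP//B3LYP-D3(BJ)/def2-SVP, in electronic energy in the gas phase, raises the barrier, counted from the separated molecules, by 7.4 kcal/mol.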